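`Fc1c(F)c(F)c([S@:5]([S:8][CH3:3])=[O:7])c(F)c1F`

Start with the ring of five atoms in which the bonds change: H3, C3, S8, S5 and O7, closed at the transition state. Here is the step as drawn, and you read it from left to right: `Fc1c(F)c(F)c([S@:5]([S:8][CH3:3])=[O:7])c(F)c1F>>[CH2:3]=[S:8].Fc1c(F)c(F)c([S:5][OH:7])c(F)c1F`. As drawn, from left to right, this step is a syn elimination of a thiosulfinate over five centres, giving a thiocarbonyl compound and a sulfenic acid.

What do you have on the left? One molecule, `[CH3:3][S:8][S@:5](=[O:7])c1c(F)c(F)c(F)c(F)c1F`, the thiosulfinate. Its S5 bears a pentafluorophenyl group, with a fluorine on each of the two ring carbons next to the carbon bonded to S5. S5 is also drawn as a stereocentre with a defined configuration. From S5 the chain runs through S8 to the methyl carbon C3, and H3 is one of the three hydrogens on that carbon.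

And on the right? Two molecules stand there. `[CH2:3]=[S:8]` is the thiocarbonyl compound, made of C3 and S8, with C3 as its methylene end. `[OH:7][S:5]c1c(F)c(F)c(F)c(F)c1F` is the sulfenic acid, which carries the former H3 on O7. In this second molecule S5 is drawn as a plain divalent sulfur, and the stereocentre of the left side is gone.

Which bond is new on the product side? H3-O7 forms, and the hydrogen from the methyl carbon now stands on the oxygen. Which bonds are gone? H3-C3 breaks, and S8-S5 breaks, which parts the one molecule into two. What happens to the remaining links of the ring? C3-S8 rises to a double bond, and S5-O7 drops to a single bond.

The geometries, the harmonic frequencies and the energies all come from one level, B3LYP-D3(BJ)/def2-SVP in the gas phase; both reaction energies are differences between the separate, relaxed molecules of the two sides, product side less reactant side; throughout this class one molecule becomes two. This step's reaction energy: 15.6 kcal/mol in electronic energy, 13.1 kcal/mol with zero-point energy; the correction is -2.5 kcal/mol. Every vibration keeps some energy even at absolute zero, its zero-point energy; two molecules made from one have fewer vibrations together than the one had. Across all classes, over 8,144 computed steps in which one molecule becomes two (none larger than 24 non-hydrogen atoms), the corrections centre on a median of -3.8 kcal/mol, with four in five between -5.0 kcal/mol and -2.4 kcal/mol; without a class to go by, the estimate is the electronic reaction energy less 3.8 kcal/mol, give or take 1.4 kcal/mol. For the 83 steps counted in this class alone the correction has a median of -2.5 kcal/mol and spans -2.8 kcal/mol to -2.0 kcal/mol in four cases of five; the step told here stands inside that range. The reaction energy with zero-point energy of a further step of this class is estimated by its electronic reaction energy less 2.5 kcal/mol, the margin being 0.5 kcal/mol, as far as that range reaches from the median; both margins are on the correction between the two kinds of energy, neither on the level's own error. On this step the coarser rule gives 11.8 kcal/mol against 13.1 kcal/mol computed: 1.3 kcal/mol apart, inside the coarser rule's margin of 1.4 kcal/mol. With the class's median, 15.6 kcal/mol less 2.5 kcal/mol, the estimate for this step, 13.1 kcal/mol, meets the computed value to the tenth; the nearer estimate is the class's.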